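How high is the barrier that a piperazine ring in this molecule must cross on leaving its chair? The structure is `Fc1cc(c(F)cc1)CO[C@@H]1c2n[c:8]([cH:10]cc2CC1)[N:4]1[C@H:6]([CH3:5])[CH2:2][NH:9][CH2:3][CH2:1]1`. The motion is a piperazine ring moving out of its chair. The atoms of that ring run C6-C2-N9-C3-C1-N4; N4 is bonded to C8 of a pyridine ring, C6 bears the methyl group C5, and N9 bears H9. The pyridine ring is fused to a carbocycle that holds a fluorinated benzyl ether, at some distance from the moving atoms. The coordinates and energies come from the neural network potential OrbMol v2.

The forecaster began at N4, which it took to be almost flat, its lone pair being shared with the electron-poor pyridine ring, and it read the axial methyl C5 as the answer to that flatness, for an equatorial methyl on C6 would have run into the ortho region of the aromatic ring, on the C10 side or at the ring nitrogen. It judged the starting chair comfortable but not free of strain, with C5 syn-axial to H9 and to the axial hydrogen on C1, a mild penalty given how small H9 is and that N9 has no substituent. It took a plain piperazine as its reference for leaving the chair and for the twist-boat, and it expected both values to come down here. The flattened N4 already supplied part of the torsional distortion needed at the crest, it reasoned, leaving less eclipsing to pay for, and twisting carried C5 away from H9 and the C1 hydrogen, recovering some of the syn-axial strain. Against this, the twist was not to disturb the sharing at N4 or push C5 back into the aromatic plane, so it pictured a path that held N4 flat and puckered mainly around N9 and C2, at a modest remaining cost. The remote benzyl ether side chain it gave almost no part. It settled on a barrier somewhat under the plain-ring value and an end form well above the start.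

C5 on C6 is axial and H9 on N9 is axial in the starting chair. The path starts from this chair, which need not be the lower one. The ring begins as a chair and finishes as a twist-boat. The zero is the starting minimum, with gas-phase electronic energy, except where stated. The computation returns a 7.2 kcal/mol barrier in electronic energy for this step. The path was traced from one starting conformer. The guess of 9.5 kcal/mol for the barrier in electronic energy proved 2.3 kcal/mol too high. Thermal corrections give 6.8 kcal/mol as the free energy of activation at 298 K (low modes after Grimme). The step ends 3.9 kcal/mol above its start in electronic energy. On end minus start in electronic energy the forecaster named 5.2 kcal/mol, which is 1.3 kcal/mol too high. The free energy of the step at 298 K comes to 3.1 kcal/mol. The end form holds a return barrier of 3.3 kcal/mol in electronic energy. The potential was built to copy ωB97M-V with def2-TZVPD. N4-C8 turns as well on the way. The departure from flat about N4-C8 measures about 10° at the top of the barrier. The total of the bond angles around N9 reads 331° at the top of the barrier, against about 330° in the chair and about 335° in the twist-boat. The inverted chair lies beyond this step and was left out.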